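The question: how do the endo and exo paths of the addition of `C=CC=C` to `C=C(C)C=O` differ, from the drawn structures up to their transition states?

In `C[C:6](C=O)=[CH2:7]`, C6 carries two groups, a methyl group and an aldehyde group, and it is double-bonded to C7, a methylene end. In `[CH2:5]=[CH:4][CH:3]=[CH2:1]`, C1 and C5 are the two methylene ends. C1 is bonded to C3 and C5 to C4, and these two inner carbons each carry one hydrogen. Six carbons take part: C1, C3, C4 and C5 from one molecule, C6 and C7 from the other.

The bonds that must change can be read off the product `C[C@@:6]1(C=O)[CH2:1][CH:3]=[CH:4][CH2:5][CH2:7]1`, a ring of six atoms with the methyl group and the aldehyde group both on C6. C5-C7 forms and C1-C6 forms, so two new bonds join the molecules. C7-C6 drops to a single bond, C5-C4 drops to a single bond, C3-C1 drops to a single bond, and C4-C3 rises to a double bond. The whole change is written `[CH2:5]=[CH:4][CH:3]=[CH2:1].C[C:6](C=O)=[CH2:7]>>C[C@@:6]1(C=O)[CH2:1][CH:3]=[CH:4][CH2:5][CH2:7]1`.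

Where, then, is the fork? It lies in no bond. Both the endo path and the exo path have this list of bonds and the product drawn above, and both pass through a transition state in which the aldehyde carbonyl group is s-cis to the C7-C6 double bond and the reacting atoms form a ring of six atoms. The two paths go by the names endo and exo.

The forecaster reasoned that the carbonyl carbon of the aldehyde group would interact with C3 and C4 on the endo path. The forecaster argued that nothing on the four-carbon molecule would oppose that contact. On the exo path the methyl group should lie inward over C3 and C4 and press on the hydrogens there. The forecaster expected that the endo path would have the lower barrier.

Barriers are counted from the separated molecules; unless something else is named they are given in electronic energy, in the gas phase, at ωB97M-V/def2-TZVP//B3LYP-D3(BJ)/def2-SVP. The blind forecast that the endo path would have the lower barrier does not hold: the barrier in electronic energy above the separated molecules at ωB97M-V/def2-TZVP//B3LYP-D3(BJ)/def2-SVP in the gas phase on the endo path, 19.7 kcal/mol, and that on the exo path, 20.2 kcal/mol, are about the same.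

The two transition states come next, each with its two new bonds. Bond orders are Wiberg bond orders in the IAO basis, at B3LYP-D3(BJ)/def2-SVP. Start with the endo path. C5-C7 at the endo transition state, 2.04 Å, is shorter than C1-C6, 2.64 Å, and at the endo transition state, C1-C6 is less advanced than C5-C7. Then comes the exo path, and the bonds to look at are C5-C7 and C1-C6. C1-C6 at the exo transition state, 2.62 Å, is longer than C5-C7, 2.05 Å, and at the exo transition state, C5-C7 is further along than C1-C6.

From the common zero of the separated molecules, how far apart do the two barriers stand? The barrier in electronic energy above the separated molecules at ωB97M-V/def2-TZVP//B3LYP-D3(BJ)/def2-SVP in the gas phase of the exo path and that of the endo path lie 0.5 kcal/mol apart, which counts as about the same. The endo path and the exo path lie too close to name a winner.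

With the ring closed, how do the two paths stand? The reaction energy in electronic energy between the separate, relaxed molecules of the two sides at ωB97M-V/def2-TZVP//B3LYP-D3(BJ)/def2-SVP in the gas phase on the endo path, -43.1 kcal/mol, and that on the exo path, -43.1 kcal/mol, are about the same.

What can be said of the two saddle points themselves? Where do they lie between the separated molecules and the ring? The transition state is early in both paths. Set side by side, their geometries and bond orders give the next answer: the two paths are about the same in the C5-C7 distance, the C1-C6 distance and the mean share of their change in bond order that the two forming bonds have made, all at the transition state. The synchronicity is a further measure of the two saddle points. The synchronicity at the endo transition state, 0.58, is smaller than that at the exo transition state, 0.64.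

What do the two barriers come to with the method of the geometry optimisations? The barrier in electronic energy above the separated molecules at B3LYP-D3(BJ)/def2-SVP in the gas phase on the endo path, 12.5 kcal/mol, and that on the exo path, 13.0 kcal/mol, are about the same.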